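`C(F)(F)(F)c1c([N:4]2[CH2:3][CH2:1][N:5]([c:2]3[nH:6]cnc4ncnc-43)[CH2:7][CH2:8]2)nccc1`

The part that moves is the ring C3-C1-N5-C7-C8-N4, and that ring is what you asked about: `C(F)(F)(F)c1c([N:4]2[CH2:3][CH2:1][N:5]([c:2]3[nH:6]cnc4ncnc-43)[CH2:7][CH2:8]2)nccc1`. The step is a piperazine ring moving out of its chair. Start by reading what sits on it. N4 and N5 stand opposite each other, with C3-C1 bridging them along a side and C7-C8 along the other. These ring carbons carry hydrogens alone, and all the substitution lies on the nitrogens. N4 is bonded to a pyridine ring at the carbon beside the pyridine nitrogen, and the carbon on its other side bears a trifluoromethyl group. N5 is bonded to C2, a carbon of a fused bicycle. C2 also has N6 as a neighbour, and N6 carries a hydrogen. A neural network potential named OrbMol v2 produced energies and coordinates. The drawing leaves several things open. What shape does the ring reach when the step ends? How does its pucker change along the way? Does N5 stay pyramidal at the top, or does it go flat? How does the fused bicycle sit about N5-C2 at that point? What does the passage cost, and where does the end lie against the start? Take the shape first. The two minima are a chair and a twist-boat. The total pucker of the ring goes from 0.56 Å in the chair to 0.52 Å at the top and to 0.74 Å in the twist-boat. The angle sum at N5 reads 358° at the top, against about 355° in the chair and about 360° in the twist-boat. The twist about N5-C2 (zero when flat) measures about 0° at the top. Now turn to the energies. The scale is gas-phase electronic energy, from the first minimum, where nothing else is named. The ring passes through a saddle point 9.6 kcal/mol above the start in electronic energy, and the same step has a barrier of 9.6 kcal/mol in free energy at 298 K, low modes treated after Grimme. The barrier belongs to one initial conformer. The second minimum sits 2.3 kcal/mol above the first in electronic energy. The potential was trained to match ωB97M-V with def2-TZVPD. In free energy at 298 K, the end minus the start is 2.1 kcal/mol. The twist-boat pays 7.3 kcal/mol in electronic energy for the reverse step. The step stops short of the other chair, which was not calculated.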